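`[Rh+2:6]<-1<-2<-3<-4([O:3]C(=[O:5])C)(<-[n:4]5c(-c6[cH:1]c(ccc6)F)[n+](c6C(C)(C)OC(c6n5)(C)C)[O-])<-[cH-]5[cH]1[cH]2[cH]3[cH]45>>[Rh+2:6]<-1<-2<-3<-45(<-[n:4]6nc7C(C)(OC(C)(C)c7[n+](c6-c6[c:1]5c(ccc6)F)[O-])C)(<-[cH]5[cH-]1[cH]4[cH]3[cH]52)<-[O:3]=C([OH:5])C`

Start at the far end of the drawing, with the ring that holds one oxygen flanked by carbons that each carry a pair of methyl groups. That ring is fused to a triazine ring, and one triazine nitrogen carries the oxide. Beside that nitrogen sits the ring carbon bearing the aryl ring, and on its other side sits N4, the nitrogen that lends electrons to the metal. The aryl ring has a fluorine on one carbon, and C1, with H1 on it, lies between that carbon and the carbon joined to the triazine. From N4 the path ends at Rh6. At the start Rh6 carries cyclopentadienyl and acetate. At the start C1 is within reach of Rh6, a contact that is not drawn. As drawn, the step is a metalation of an aromatic carbon by rhodium, with the proton passed to a bound carboxylate. As drawn, Rh6-C1 and H1-O5 form, and C1-H1 breaks. The neural network potential OrbMol v2 supplied both geometries and energies. The whole holds one positive charge, and no counterion was included. Opening the carboxylate chelate comes before this step and is not in the barrier.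

The forecaster saw a note on the starting form, the drawing and the kind of step, and no number. It read the rhodium cation as electrophilic and open to approach, held by an unsubstituted cyclopentadienyl ring, with N4 anchoring the aryl ring and O5 of the acetate free to pick up H1 through a cyclic arrangement. Because C1 already touched Rh6, it took the start as pre-organised, with the barrier covering only the proton shift and none of the cost of approach, and it called that barrier modest. The neighbouring fluorine-bearing carbon, the positive charge and the electron-poor heterocycle with its nitrogen oxide group all helped H1 leave, it reasoned, which pushed the barrier down further. It judged the step mildly downhill, as ortho fluorine strengthens a metal-aryl bond and the acetic acid stayed on the metal through O3 while its O5-H1 group might find a weak partner. For the saddle it pictured an early to central point, with Rh6-C1 almost formed, the carbon already sitting near the metal, and C1-H1 clearly stretched as the proton moved toward O5.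

Now the calculation. OrbMol v2 aims to copy ωB97M-V/def2-TZVPD; a small network trained at that level on similar steps corrected its electronic energies. Energies first, then the bonds. Gas-phase electronic energy is meant, measured from the starting form. The proton transfer climbs an activation barrier of 2.8 kcal/mol. One starting conformer underlies the barrier. On the barrier the forecaster gave 9.0 kcal/mol, which is 6.2 kcal/mol too high. The end lies 19.5 kcal/mol below the start. For the end minus the start the guess stood at -5.0 kcal/mol, 14.5 kcal/mol too high. The end form faces a return barrier of 22.3 kcal/mol. In one direction, forward or back, the barrier is near the error of the method. The electronic energies contain no zero-point energy, and a hydrogen moves in this step.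

On to the bonds. Before the step Rh6-C1 is 2.44 Å, at the transition state 2.21 Å, after the step 2.02 Å. On Rh6-C1 in the transition state the forecaster named 2.17 Å, which is 0.04 Å too short. C1-H1 runs from 1.09 Å before the step to 1.24 Å in the transition structure. The guess for C1-H1 at the saddle point, 1.35 Å, proved 0.11 Å too long. At the transition state H1-O5 is 1.45 Å, after the step 0.98 Å. Rh6-O3 goes from 2.02 Å before the step to 2.05 Å at the saddle point and to 2.14 Å after the step. The angle C1-H1-O5 is 166° at the saddle point, and the angle O3-Rh6-C1 measures 100° in the transition state. At the saddle point the angle N4-Rh6-C1 is 76°, after the step 78°.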